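`[H]/[N:4]=[C:9](\C)C(C)N.O=[CH2:2]`

The imine carbon C9 of `[H]/[N:4]=[C:9](\C)C(C)N` bears a methyl group and a neighbouring carbon that holds an amino group and a second methyl group, while N4 carries a single hydrogen. The partner `O=[CH2:2]` offers C2, which is double-bonded to oxygen and holds two hydrogens, one of them H2. The step as drawn is `[H]/[N:4]=[C:9](\C)C(C)N.O=[CH2:2]>>CC(N)[CH:9](C)[NH:4][CH:2]=O`. Reading across the arrow, C9-H2 forms, N4-C2 forms, C2-H2 breaks and C9-N4 drops to a single bond. H2 thus passes from C2 to C9, and the amino group on the neighbouring carbon appears unchanged on both sides. At the saddle point, the reacting atoms form a ring of four atoms. That saddle point and the minima on both sides were optimised at B3LYP-D3(BJ)/def2-SVP in the gas phase, and each other level discussed here is a single point on those structures. What barrier does each level assign to this one saddle point, and how far apart do the numbers lie? Unless something else is named, an energy here is an electronic energy at B3LYP-D3(BJ)/def2-SVP in the gas phase, and a barrier is counted from the separated molecules. The geometry's own level gives a barrier of 38.8 kcal/mol in electronic energy above the separated molecules at B3LYP-D3(BJ)/def2-SVP in the gas phase. Next comes a barrier of 42.9 kcal/mol in electronic energy above the separated molecules at B3LYP/def2-SVP//B3LYP-D3(BJ)/def2-SVP in the gas phase. The remaining level gives a barrier of 41.3 kcal/mol in electronic energy above the separated molecules at M06-2X/def2-TZVP//B3LYP-D3(BJ)/def2-SVP in the gas phase. The differences from the geometry's own level can now be stated in the same order. In electronic energy in the gas phase, the change from B3LYP-D3(BJ)/def2-SVP to B3LYP/def2-SVP//B3LYP-D3(BJ)/def2-SVP raises the barrier, counted from the separated molecules, by 4.2 kcal/mol. For the remaining level, in electronic energy in the gas phase, the change from B3LYP-D3(BJ)/def2-SVP to M06-2X/def2-TZVP//B3LYP-D3(BJ)/def2-SVP raises the barrier, counted from the separated molecules, by 2.6 kcal/mol.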